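`C[C:1](/[N:5]=[CH:6]\O)=[C:8](/C)N`

Bonds to make and break, C8-C6, C1-C8, C1-N5 and C6-N5, all sit in this one reaction: `C[C:1](/[N:5]=[CH:6]\O)=[C:8](/C)N>>C[C:1]1=[N:5][CH:6](O)[C:8]1(C)N`.

Sorted by what happens to the bonds, this step stands with steps that start from one molecule, from a public data set, recomputed at one level, in which likewise a carbon-carbon bond forms, a carbon-nitrogen single bond becomes a double bond, a carbon-carbon double bond becomes a single bond and a carbon-nitrogen double bond becomes a single bond. For the class it counts which bonds change and which of them share an atom, nothing else in the molecule; no member has more than 10 non-hydrogen atoms.

Start with the reactant, an open chain of four heavy atoms, C8, C1, N5 and C6, joined in that sequence. C8 and C1 share a carbon-carbon double bond, N5 and C6 share a carbon-nitrogen double bond, and the C1-N5 link between them is single as drawn. C8 carries a methyl group and an amino group. C1 carries a methyl group and N5. N5 has no substituent beyond its two chain neighbours. C6 carries one hydrogen and a hydroxyl group. The two chain ends are C8 and C6, and these are the atoms that meet. C8-C6 forms, joining the ends. C1-C8 drops to a single bond, C1-N5 rises to a double bond, and C6-N5 drops to a single bond. No bond breaks outright. The product is a four-membered ring of C1, N5, C6 and C8, with its one double bond at C1-N5; C8 is now a saturated carbon carrying methyl and amino groups, and C6 a saturated carbon carrying hydroxyl and hydrogen.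

One level throughout, B3LYP-D3(BJ)/def2-SVP, gas phase, geometries and harmonic frequencies included; in this class one molecule passes through the saddle point; each barrier is taken from the minimum at the reactant end of the path. Vibrations keep half a quantum each even at absolute zero: the zero-point energy; its change on the way to the saddle point goes into the barrier. A correction of -1.7 kcal/mol leads from this step's barrier of 50.4 kcal/mol in electronic energy to 48.7 kcal/mol with zero-point energy. Counted over 190 of the class's steps, the correction has a median of -0.9 kcal/mol; the middle four fifths reach from -1.7 kcal/mol to -0.4 kcal/mol; the step told here lies at the lower end of that range. With only the electronic barrier of a further step in hand: take off 0.9 kcal/mol, keep 0.8 kcal/mol as margin; at least four of five counted steps lay inside. Here: 49.5 kcal/mol with the median correction, 48.7 kcal/mol by the calculation: 0.8 kcal/mol apart, inside the margin.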